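Notes to self, reading outward from the reacting atoms of `CCCC(=O)[N:1]=[S@:3](C)[CH2:2][C:7](C)=[CH2:5]>>CCCC(=O)[N:1]([CH2:5][C:7](C)=[CH2:2])[S:3]C`. N1 carries a butanoyl group through its carbonyl carbon and is double-bonded to S3. S3 bears a methyl group and the methylene carbon C2, and it is drawn as a stereocentre. C2 is attached to C7, an alkene carbon with its own methyl group and a double bond to the terminal methylene C5. The step drawn here, read from left to right, is a [2,3] rearrangement of an allyl sulfilimine to an N-allyl sulfenamide. The new bond goes to the terminal carbon of the alkene: C5-N1 forms, and C2-S3 breaks. Along the three-carbon unit, C7-C2 rises to a double bond and C5-C7 drops to a single bond. In the product `[CH2:2]=[C:7](C)[CH2:5][N:1]([S:3]C)C(=O)CCC`, N1 bears the butanoyl group, the methylene C5 and S3, now through a single bond. S3 holds just its methyl group and N1 and is no longer a stereocentre, and C2 is the new terminal methylene on C7. On geometries from B3LYP-D3(BJ)/def2-SVP throughout: electronic energies in the gas phase, with barriers from the reactant at its lowest located minimum. This step's barrier reads 26.1 kcal/mol at M06-2X/def2-TZVP and 27.3 kcal/mol at ωB97M-V/def2-TZVP, a move by +1.2 kcal/mol. The moves of 70 steps computed alike in its class have the median +1.3 kcal/mol; eight of ten moves range from +0.8 kcal/mol to +1.7 kcal/mol: this step lies inside that span. To estimate the barrier at ωB97M-V/def2-TZVP of a next step computed alike, take its barrier at M06-2X/def2-TZVP, add the median of the class and keep 0.5 kcal/mol as allowance; eight of ten or more of the counted steps lay inside. With nothing added this step's barriers at M06-2X/def2-TZVP and at ωB97M-V/def2-TZVP lie 1.2 kcal/mol apart; counting the median in, the sum is 27.4 kcal/mol, the distance 0.1 kcal/mol: within the allowance. This step is one of the 70 steps counted.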